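`[H]/N=[C:8]1/C=N[C:7](C)([O:3]C)[O:9]1`

What does this step do to its atoms, and what margin should I keep on the barrier of a further step of the same kind?

Let us begin with the ring in which the bonds change: at the saddle point the reacting atoms C7, O3, C8 and O9 form a ring of four atoms, in the reaction drawn as `[H]/N=[C:8]1/C=N[C:7](C)([O:3]C)[O:9]1>>[H]/N=[C:8](/C=N\[C:7](C)=[O:9])[O:3]C`. What changes in this step is this: a carbon-oxygen bond forms, two carbon-oxygen bonds break and a carbon-oxygen single bond becomes a double bond; the class of this step holds steps that start from one molecule, taken from two public data sets and computed anew, that share one pattern of such changes with it. In the steps of one class the same bonds change and the same ones share an atom; the members have at most 10 non-hydrogen atoms.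

Now look at the reactant. It is one neutral molecule built on a five-membered ring of C8, O9, C7, a nitrogen and a carbon bearing one hydrogen, with a double bond joining that nitrogen and that carbon. O9 is the ring oxygen and links C7 to C8. C7 has four single bonds: to O9, to the ring nitrogen, to a methyl group and to O3, the oxygen of a methoxy group. Outside the ring, C8 has a double bond to a nitrogen that bears one hydrogen.

In the step, C7-O3 breaks and C8-O3 forms, which moves the methoxy group from C7 to C8. C8-O9 breaks, and the five-membered ring opens. C7-O9 rises to a double bond. The product is an open chain in which C8 bears the methoxy group, and C7, with its methyl group, is a carbonyl carbon with O9 as its oxygen.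

In this class one molecule passes through the saddle point; its barriers here are measured from the minimum at the reactant end of the path, at B3LYP-D3(BJ)/def2-SVP, on that level's own geometries and harmonic frequencies, the gas ideal at 1 atm, 298.15 K. To the electronic barrier are added the changes in zero-point energy and thermal enthalpy and the entropy term, which is minus the temperature times the change in entropy. This step has an electronic barrier of 66.5 kcal/mol; in free energy it stands at 63.3 kcal/mol: a correction of -3.2 kcal/mol. One molecule keeps its translation and nearly all its rotation: the entropy term alone comes to -0.1 kcal/mol. The class is counted over 110 steps: their median correction is -2.1 kcal/mol, and four in five of them fall between -3.4 kcal/mol and -0.9 kcal/mol; the step told here lies inside that range. An estimate for a further step of the class: its electronic barrier with 2.1 kcal/mol taken off, give or take 1.3 kcal/mol; at least four counted steps in five bear that out. For this step the median correction gives 64.4 kcal/mol, the computed barrier 63.3 kcal/mol: a gap of 1.1 kcal/mol, inside the margin.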